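Read as drawn, `[O:1]=[C:8]=[CH:9][C:10](=[O:7])c1ccc(Cl)cc1` carries a chlorophenyl ring on the carbonyl carbon C10, whose oxygen is O7. C10 is joined through C9, which bears one hydrogen, to the ketene carbon C8, and C8 carries the oxygen O1. In `[CH:4]#[C:3]OC` the methoxy group sits on the alkyne carbon C3, and the other alkyne carbon, C4, is terminal and bears one hydrogen. The step as drawn is `Clc1ccc([C:10]([CH:9]=[C:8]=[O:1])=[O:7])cc1.CO[C:3]#[CH:4]>>CO[c:3]1[o:7][c:10](-c2ccc(Cl)cc2)[cH:9][c:8](=[O:1])[cH:4]1`. As drawn, from left to right, this step is a [4+2] cycloaddition of an alpha-oxoketene with an alkyne to a 4H-pyran-4-one. Two bonds form, O7-C3 and C8-C4. The drawn product `CO[c:3]1[cH:4][c:8](=[O:1])[cH:9][c:10](-c2ccc(Cl)cc2)[o:7]1` contains a six-membered ring. O7 stands in that ring, and O1 stays outside it as a carbonyl oxygen.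

From these structures one would expect the two partners to be matched in polarity. The forecaster reasoned that the central ketene carbon C8 should be strongly electrophilic, and that the methoxy group should place negative character on C4. It concluded that C4 should bond to C8 first, and that O7 should then capture an oxocarbenium-like C3. The path was expected to run in two stages under a single transition state, with a flat zwitterion-like region ahead of ring closure. The forecaster argued that this match should keep the barrier above the complex low. The forecaster judged that a strongly exothermic cyclisation should have an early transition state.

With these expectations stated, the calculation can speak. What follows is electronic energy at B3LYP-D3(BJ)/def2-SVP in the gas phase wherever nothing else is named, with each barrier counted from the complex of the two partners. Bond orders are Wiberg bond orders in the IAO basis.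

Where does the transition state lie along the way? The transition state lies at 17% of the stretch of the path in which the bonds change. Regarding its place, the blind forecast that the transition state would be early holds: judged by how far the bond changes have come at the transition state, 15% on average (under 40% early, over 60% late), the transition state is early; the per cent of the stretch says where it lies on the way, which is another measure. How high is this saddle point? The calculation assigns it a barrier in electronic energy above the complex of the two partners at ωB97M-V/def2-TZVP//B3LYP-D3(BJ)/def2-SVP in the gas phase that comes to 14.1 kcal/mol. The path's own profile carries a barrier in electronic energy above the complex of the two partners at B3LYP-D3(BJ)/def2-SVP in the gas phase that comes to 9.2 kcal/mol. The blind forecast of 11.0 kcal/mol for the barrier in electronic energy above the complex of the two partners at B3LYP-D3(BJ)/def2-SVP in the gas phase came out 1.8 kcal/mol too high, which counts as a hit.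

The two new bonds are the thing to read next, C8-C4 and O7-C3. Which of them stands ahead at the saddle point? At the transition state, C8-C4 is further along than O7-C3. Beyond the saddle point, the atoms to look at are C8 with C4 and O7 with C3. 51% into the stretch of the path in which the bonds change, the electronic energy at B3LYP-D3(BJ)/def2-SVP in the gas phase stands at 1.3 kcal/mol above the complex of the two partners; O7-C3 is 2.34 Å long (bond order 0.20), C8-C4 is 1.58 Å long (0.83). Do the two bonds change together or one after the other? C8-C4 reaches half of its change at 30% of the stretch of the path in which the bonds change, and O7-C3 reaches half of its change at 72% of that stretch. As for the sequence, the blind forecast that C8-C4 would change before O7-C3 along the path holds: along the path O7-C3 lags behind C8-C4. The shape of the path remains: the forecast that the path would run in two stages does not hold: along the path the bonds change in one stage.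

O7-C3 and C8-C4 are read once more at the close of the stretch. 100% into the stretch of the path in which the bonds change, the electronic energy at B3LYP-D3(BJ)/def2-SVP in the gas phase stands at 47.2 kcal/mol below the complex of the two partners; O7-C3 is 1.44 Å long (bond order 0.98), C8-C4 is 1.47 Å long (1.07). At 100% of that stretch the path is not yet at its end: the energy there lies 20.4 kcal/mol above the minimum at the product end of the path. For the step as a whole, the calculation reports a reaction energy of -67.6 kcal/mol in electronic energy between the minima at the two ends of the path at B3LYP-D3(BJ)/def2-SVP in the gas phase.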